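`c1ccc(-[c:3]2nc[cH:7][n:9][n:8]2)cc1.OC[C:4]#[CH:6]`

Look at what sits on the reacting atoms. A phenyl ring sits on C3 of the triazine `c1ccc(-c2nccnn2)cc1`, and a hydroxymethyl group sits on C4 of the alkyne `[CH:6]#[C:4]CO`, whose other end, C6, carries a hydrogen. You see the whole step here: `c1ccc(-[c:3]2nc[cH:7][n:9][n:8]2)cc1.OC[C:4]#[CH:6]>>OC[c:4]1[c:3](-c2ccccc2)nc[cH:7][cH:6]1.[N:9]#[N:8]`. The step drawn here, read from left to right, is a Diels-Alder reaction of a triazine or pyridazine with an alkyne in which dinitrogen leaves in the same kinetic step. From the saddle point the path followed at this level leads down to the aromatic ring and dinitrogen and passes the bicyclic adduct's geometry without stopping at a minimum.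

What does the triazine ring look like as drawn? It has six members. Start at C3 and you meet a nitrogen with no label, then a carbon with no label, then C7, which carries a hydrogen, then N9 and N8, and N8 closes the ring on C3. Neither N8 nor N9 carries a substituent. Each of the two reacting ring carbons, C3 and C7, is bonded to one atom of the N8-N9 pair.

How many molecules stand on each side? Two on the left and two on the right. What is new on the product side? Two bonds form, C3-C4 and C7-C6. Which bonds are gone? Two break, C3-N8 and N9-C7. The atoms N8 and N9 end up as `N#N`, the dinitrogen molecule, joined by a triple bond. And the other product? It is the pyridine `OC[c:4]1[cH:6][cH:7]cn[c:3]1-c1ccccc1`, a six-membered ring whose one nitrogen is the unlabelled atom. You find its hydroxymethyl group on C4 right beside the phenyl ring on C3, and C6 and C7 each carry a hydrogen. The triple bond C4-C6 of the alkyne has become a bond of that ring.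

The energies are electronic, in the gas phase; the geometries come from B3LYP-D3(BJ)/def2-SVP and stay the same at both levels; reaction energies are differences between the separate, relaxed molecules of the two sides. This step's reaction energy is -97.2 kcal/mol at M06-2X/def2-TZVP and -98.4 kcal/mol at ωB97M-V/def2-TZVP: the reaction energy shifts by -1.2 kcal/mol. In this class, with 156 steps counted, the shift has its median at -1.3 kcal/mol; -2.0 kcal/mol to -0.8 kcal/mol holds eight of ten; this step is among those counted and lies inside that span. With a further step of this class in hand, its reaction energy at M06-2X/def2-TZVP less 1.3 kcal/mol stands for the one at ωB97M-V/def2-TZVP, with a margin of 0.7 kcal/mol, that span's farthest reach from its median; that margin is on the change of level alone. Applied to this step, the rule turns -97.2 kcal/mol into -98.5 kcal/mol (less 1.3 kcal/mol), where ωB97M-V/def2-TZVP gives -98.4 kcal/mol; the difference, 0.1 kcal/mol, is inside the margin.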